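`C1COC([C@H:7]2[O:2][O:6][O:5][CH2:3]2)O1`

Here are the two bonds to ask about, C7-C3 and O6-O5: what happens to them in `C1COC([C@H:7]2[O:2][O:6][O:5][CH2:3]2)O1>>[O:5]=[CH2:3].C1COC(/[CH:7]=[O+:2]\[O-:6])O1`? As drawn, from left to right, this step is a cycloreversion of a primary ozonide to a carbonyl oxide and a carbonyl compound. Both bonds break, and you can read that off the two sides of the drawing. What is the reactant? It has a five-membered ring of C7, O2, O6, O5 and C3, with three oxygen atoms in a row between two carbons that are bonded to each other. C3 is a methylene carbon with two hydrogens. C7 carries one hydrogen and a dioxolane ring, attached through the ring carbon that stands between its two oxygen atoms. What do you find on the right? Two molecules. One is formaldehyde, made of C3 and O5 with its hydrogens, and there O5-C3 rises to a double bond. The other is the carbonyl oxide, with the chain C7, O2, O6. In it, C7-O2 rises to a double bond, O2 carries a formal positive charge, and the terminal O6 carries a formal negative charge. Nothing was optimised in a solvent model: the gas-phase geometries are kept, and the energy in such a model is computed on them as they are; every barrier here is an electronic energy at B3LYP-D3(BJ)/def2-SVP; as its zero a barrier has the reactant at its lowest located minimum. For this step the calculation gives a barrier of 19.7 kcal/mol in the gas phase and of 16.3 kcal/mol in a conductor-like polarizable continuum model of acetonitrile; the shift with the change of medium is -3.4 kcal/mol. Taking the 32 counted steps of the class together, the shifts centre on a median of -3.1 kcal/mol, with eight of ten inside -3.6 kcal/mol to -2.4 kcal/mol; this step, itself counted, lies within that span. If a further step of this class is in question, the estimate of the barrier in the conductor-like model of acetonitrile is the value in the gas phase less 3.1 kcal/mol; that estimate has a margin of 0.7 kcal/mol, the span's greatest distance from the median; such a margin leaves the continuum model's own error aside. For the step at hand, 19.7 kcal/mol less 3.1 kcal/mol gives 16.6 kcal/mol, and the calculation in the conductor-like model of acetonitrile has 16.3 kcal/mol, and that leaves 0.3 kcal/mol, inside the margin; the barrier in the gas phase, left as it is, lies 3.4 kcal/mol from the value computed in the conductor-like model of acetonitrile.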